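The question is what "the barrier" of the step below means, when one saddle point can be quoted as several numbers.

The step as drawn is `C1CC1[N+:2](=[CH2:3])[O-:8].Clc1cccc([C:7]#[N:6])c1>>Clc1cccc([C:7]2=[N:6][CH2:3][N:2](C3CC3)[O:8]2)c1`. In the first reactant, N2 carries a cyclopropyl ring, the methylene carbon C3 and the oxygen O8; N2 has a formal positive charge and O8 a formal negative one. In the second reactant, the cyano group, made up of C7 and N6, is bonded through C7 to a benzene ring, with chlorine in the meta position. Two bonds form, C3-N6 and O8-C7. C3-N2 drops to a single bond, and C7-N6 drops from a triple to a double bond. The product contains a ring of five atoms: C7, N6, C3, N2 and O8.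

As drawn, from left to right, this step is a 1,3-dipolar cycloaddition of a nitrone to a nitrile.

How high does the saddle point stand? Which kind of energy does that height refer to, and from which zero is it counted?

Unless something else is named, an energy here is an electronic energy at ωB97M-V/def2-TZVP on geometries from B3LYP-D3(BJ)/def2-SVP in the gas phase, and a barrier is counted from the separated molecules. The calculation gives the step a barrier in electronic energy above the separated molecules at ωB97M-V/def2-TZVP//B3LYP-D3(BJ)/def2-SVP in the gas phase that comes to 12.4 kcal/mol.

The kinds of energy come next, one at a time. Zero-point energy is the energy of vibration that a molecule retains in its lowest vibrational state. With this term included, the step has a barrier in electronic energy with zero-point energy above the separated molecules at ωB97M-V/def2-TZVP//B3LYP-D3(BJ)/def2-SVP in the gas phase that comes to 13.9 kcal/mol. The enthalpy count yields a barrier in enthalpy above the separated molecules at ωB97M-V/def2-TZVP//B3LYP-D3(BJ)/def2-SVP in the gas phase that comes to 13.4 kcal/mol. Free energy in the harmonic treatment yields a barrier in free energy (harmonic, 1 atm) above the separated molecules at ωB97M-V/def2-TZVP//B3LYP-D3(BJ)/def2-SVP in the gas phase that comes to 26.5 kcal/mol. The treatment of the low modes then gives a barrier in free energy (low modes after Grimme, 1 atm) above the separated molecules at ωB97M-V/def2-TZVP//B3LYP-D3(BJ)/def2-SVP in the gas phase that comes to 27.7 kcal/mol. What remains is the standard state. The harmonic treatment now comes out with a barrier in free energy (harmonic, 1 M) above the separated molecules at ωB97M-V/def2-TZVP//B3LYP-D3(BJ)/def2-SVP in the gas phase that comes to 24.6 kcal/mol. The low-mode treatment comes out with a barrier in free energy (low modes after Grimme, 1 M) above the separated molecules at ωB97M-V/def2-TZVP//B3LYP-D3(BJ)/def2-SVP in the gas phase that comes to 25.8 kcal/mol.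

From where should the count start? The two partners also form a complex at the reactant end of the path, and this minimum is a second zero. From it, the computed step has a barrier in electronic energy above the complex of the two partners at ωB97M-V/def2-TZVP//B3LYP-D3(BJ)/def2-SVP in the gas phase that comes to 20.3 kcal/mol. The same zero, taken in free energy, brings a barrier in free energy (harmonic, 1 M) above the complex of the two partners at ωB97M-V/def2-TZVP//B3LYP-D3(BJ)/def2-SVP in the gas phase that comes to 23.7 kcal/mol. The distance between the two zeros can also be stated directly. Counted from the complex of the two partners the barrier in electronic energy at B3LYP-D3(BJ)/def2-SVP in the gas phase is 10.1 kcal/mol higher than counted from the separated molecules. One caution: in a basis of this size each partner borrows the other's basis functions once the two are close, which lowers the complex and the transition state by a few kcal/mol against the separated molecules (basis-set superposition).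

Where does the step lead? The path has a -19.6 kcal/mol reaction energy in electronic energy between the minima at the two ends of the path at ωB97M-V/def2-TZVP//B3LYP-D3(BJ)/def2-SVP in the gas phase. The path has a -16.1 kcal/mol reaction energy in electronic energy between the minima at the two ends of the path at B3LYP-D3(BJ)/def2-SVP in the gas phase.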